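The reacting atoms of `[N-:8]=[N+:6]=[CH:1][C:9](=O)[CH2:5]Cc1cc(F)cc(F)c1` lie at one end of a chain. C9 is a carbonyl carbon: it carries the oxygen atom and has two carbon neighbours, C1 and C5. C1 bears one hydrogen and is the carbon end of the diazo group, in which N6, the inner nitrogen, has the formal positive charge and N8, the terminal nitrogen, has the formal negative charge. C5 is a methylene carbon, and its remaining carbon neighbour is a second methylene group. That second methylene group is attached to a six-membered benzene ring, which carries two fluorine atoms, each meta to the chain. The connectivity of the reacting part thus runs from C5 to C9, on to C1, then to N6 and N8.

One molecule goes over into two, `[N:8]#[N:6]` and the ketene `O=[C:9]=[CH:1][CH2:5]Cc1cc(F)cc(F)c1`. C5 moves from C9 to C1: C5-C9 breaks, and C5-C1 forms as a new bond. In the same step C1-N6 breaks, and N6 and N8 leave as dinitrogen, with N6-N8 as its triple bond. C9-C1 rises to a double bond.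

In the ketene, C9 is bonded to two atoms, the oxygen and C1. C1 keeps its hydrogen and now carries C5. The chain that was attached to the carbonyl carbon is therefore attached to the former diazo carbon. C5 keeps its two hydrogens and its link to the second methylene group. The benzene ring and its two fluorine atoms come through unchanged, still separated by the two methylene groups from the carbon that carries the chain.

This reaction's class has a card, which rests on 56 reactions of our own computing; each is, as drawn, a Wolff rearrangement, and has a path that joins its two ends; all of them start from a diazoketone in which a primary carbon shifts (Wolff). A barrier counts from the minimum at the reactant end of the path; all energies are electronic, at ωB97M-V/def2-TZVP//B3LYP-D3(BJ)/def2-SVP in the gas phase. On the card the middle eight tenths of the barriers run from 33.0 kcal/mol to 36.1 kcal/mol, around a median of 34.0 kcal/mol. With each member left out in turn, the median of the others misses its barrier by 1.0 kcal/mol on the mean and comes within two kcal/mol for 88% of them. This reaction's own estimate, made without it, is 34.0 kcal/mol. Calculated, the barrier is 33.2 kcal/mol. Against the card's middle eight tenths this barrier lies inside the span. The estimate came out 0.8 kcal/mol too high, a miss about as large as the card's mean error of 1.0 kcal/mol. At the saddle point, for C5-C1 the card's middle eight tenths run from 2.20 Å to 2.24 Å, the card's estimate is 2.22 Å, the calculated length 2.22 Å; for C5-C9 the card's middle eight tenths run from 1.59 Å to 1.64 Å, the card's estimate is 1.60 Å, the calculated length 1.59 Å; for C1-N6 the card's middle eight tenths run from 2.11 Å to 2.23 Å, the card's estimate is 2.19 Å, the calculated length 2.21 Å. Judged by how far the bond changes have come, the transition state is early.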